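How high is the barrier to turning one ring past the other in each of these molecules? A good exam answer starts at the drawing, reads what sits beside the moving bond, and quotes energies only after that. It must also name where its numbers come from. A neural network potential named OrbMol v2 provided both geometries and energies. The labels on each drawing mark the atoms used in the argument, and the moving bond is named for every case. In each the step is a biaryl-type turn through the plane.

The first drawing is `[c:8]1(-[c:5]2[c:1](Cl)nc(c(=O)[n:2]2[CH2:6][C@H](CC)C)-n2cccn2)[c:3](F)cc(c[c:4]1[F:7])F`, case A. Here C5-C8 joins a pyrazinone ring to a benzene ring, and the pyrazinone ring also carries a carbonyl oxygen and a pyrazole ring. Around C5-C8 of case A, C3 bears a fluorine, C4 bears a fluorine, N2 bears a methylene carbon and C1 bears a chlorine. Pairing these atoms across the bond gives the passage through the plane. Going through the plane brings N2 of case A past C4 and C1 past C3. The twist about C5-C8 of case A goes from about 70° in the form it leaves to 10° at the transition state and to about 70° in the form it reaches. Where N2 of case A passes C4, H6···F7 closes to 1.96 Å at the transition state.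

The second drawing is `c12[n:14][c:9](-[c:15]3[cH:13]ccc[c:16]3C(F)(F)F)[n:12]([CH2:10]CCN3CCC(CC3)c3cc(ccc3)NC(=O)C)c2cccc1`, case B. Here C9-C15 joins a benzimidazole unit to a benzene ring. A chain of carbons runs from N12 to a piperidine ring, whose far carbon holds a further benzene ring with an acetylamino group. Around C9-C15 of case B, N12 bears a methylene carbon, N14 is bare, C16 bears a trifluoromethyl group and C13 bears a hydrogen. The same pairing applies on this drawing. Going through the plane brings N12 of case B past C13 and N14 past C16. At the transition state the twist of one ring against the other of case B comes to 1°; it is about 65° in the form it leaves and about 85° in the form it reaches. Where N12 of case B passes C13, the nearest approach is H10···H13 at 1.77 Å.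

The third drawing is `[c:21]1([CH2:19]Nc2ccc(c(F)c2)C(=O)O)c(-c2cc[nH]c2)o[n:24][c:22]1-[c:20]1[c:17]([C:18](F)(F)[F:25])ccc[c:23]1Cl`, case C. Here C22-C20 joins an isoxazole ring to a benzene ring. The isoxazole ring also holds a pyrrole ring, and an aminomethyl link from C21 reaches a fluorobenzoic acid ring. Of the four atoms beside the axis of case C, C23 bears a chlorine, C17 bears a trifluoromethyl group, C21 bears a methylene carbon and N24 is bare. Going through the plane brings C21 of case C past C17 and N24 past C23. The group joined through C17-C18 of case C turns as well. The angle between the two ring planes of case C is about 90° in the form it leaves, 11° at the transition state and about 75° in the form it reaches. Where C21 of case C passes C17, the nearest approach is H19···F25 at 2.01 Å.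

How do the barriers rank? The energies of the computed paths answer that. Gas-phase electronic energy is meant, counted from the starting minimum. The first path climbs to a saddle point 34.0 kcal/mol above the start for case A. The other paths pass over a saddle point 10.8 kcal/mol above the start for case B and a barrier of 28.2 kcal/mol for case C. One starting conformer of each molecule was followed. The end of case A lies at 0.0 kcal/mol against the start, which counts as level. A single transition state was located per molecule, and more may exist. End minus start of case B comes to 0.4 kcal/mol, and the two count as level. The potential was built to copy ωB97M-V in def2-TZVPD. The end minus the start of case C comes to 0.4 kcal/mol, and the two count as level. Ranked by rising barrier: case B, case C, case A. The order comes straight from the energies of the saddle points. These are different molecules, so a gap in barrier need not come from the axis alone.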